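`c1c([cH:9][c:3](-[c:10]2[c:5]([NH2:4])nc3cc(N(C)C)ccc3[cH:7]2)[c:2](c1)[Cl:1])Cl`

Start with what flanks the moving bond C3-C10 in this aminoquinoline, which carries a dichlorophenyl ring: `c1c([cH:9][c:3](-[c:10]2[c:5]([NH2:4])nc3cc(N(C)C)ccc3[cH:7]2)[c:2](c1)[Cl:1])Cl`. Next to the axis, C9 bears a hydrogen, C2 bears a chlorine, C7 bears a hydrogen and C5 bears an amino group. H4 is a hydrogen on that amino nitrogen, and the ring nitrogen of the quinoline lies beside C5. The motion is a turn about the bond linking two aromatic rings, through the flat form. The second chlorine lies on the phenyl ring one carbon past C9, and the dimethylamino group hangs off the far benzene ring of the quinoline, both well away from the moving bond. In the flat form C2 lines up with C7, and C9 with C5. OrbMol v2 (a neural network potential) yielded the coordinates and energies.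

The forecaster, working blind from the drawing, saw a biaryl with one real ortho group on each ring, the chlorine Cl1 and the amino nitrogen, and only hydrogens on the other flanking sites. This flat form struck them as the easier of the available planar arrangements, because the large groups sit on opposite sides, with chlorine pressing on H7 and H9 pressing on the amino group, whereas the alternative drives chlorine straight into the amino group. For the resting shape they reasoned that ortho groups on both rings forbade anything near planar and that ring-to-ring conjugation was too weak to compete, though a weak attraction from an amino hydrogen toward the chlorine or the facing pi cloud might pull the angle a little away from perpendicular. Going flat, they figured, meant paying for both contacts, with regained conjugation handing part of the bill back. They also allowed the amino group to pyramidalise and tilt away, the central bond to stretch and the rings to bend, all of which soften the peak. Amino being somewhat smaller than chlorine or methyl, they committed to a moderate figure for a doubly ortho-substituted biaryl passing this way.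

Time to open the results and set them beside those thoughts, starting with the shape. The angle between the two ring planes goes from about 65° in the starting form to 7° at the top of the barrier and to about 75° in the final form. The guess for the twist at the start, 63°, lay about 2° too narrow. The potential was fitted to ωB97M-V in def2-TZVPD. Next, the bond itself and its neighbours. C3-C10 moves from 1.49 Å in the starting form to 1.50 Å at the top of the barrier and to 1.49 Å in the final form. The angle C3-C10-C7 is 122° at all three points. The torsion C2-C3-C10-C5 measures 172° at the top of the barrier. Which atoms meet as the rings go by? Where C2 passes C7, the nearest approach is Cl1···H7 at 2.26 Å. Where C9 passes C5, the nearest approach is H9···H4 at 1.83 Å. Numbers mean gas-phase electronic energy, measured from the starting form. The passage comes with a barrier of 16.2 kcal/mol. The path was traced from a single starting conformer. The guess for the barrier, 7.5 kcal/mol, lay 8.7 kcal/mol too low. End minus start is 0.4 kcal/mol, too little to call one the lower. Only this passage was computed, not the one that brings C2 past C5.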